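Which bonds have to be made and broken in `CN(C)C(=O)[C:9]1=[CH:4][C@@H:7](C)[S:6](=O)(=O)[CH2:8]1>>CN(C)C(=O)[C:9](/[CH:4]=[CH:7]/C)=[CH2:8].O=[S:6]=O`, and how high is the barrier to it?

Good question, and the bonds come to fewer than the drawing suggests. C7-S6 breaks and C8-S6 breaks, and no bond forms between atoms that were apart in the reactant. All the rest is a change of order among bonds that are already there.

Let us go slowly and read the reactant atom by atom. It is a five-membered ring of C9, C4, C7, S6 and C8. S6 carries two oxygens, each drawn with a double bond, and it is the one ring atom that is not carbon. C9 carries the dimethylamide group and is double-bonded to C4. C4 has one hydrogen. C7 has one hydrogen and the methyl group, and it is a stereocentre as drawn. C8 is a methylene.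

Now look at the four carbons on their own. They make a chain, C8, C9, C4, C7, with the drawn double bond in its middle, and S6 holds the two ends of that chain. Take S6 away with its two oxygens and each end is short of one bond. The chain answers by moving its double bond: C7-C4 rises to a double bond, C9-C8 rises to a double bond, and C4-C9 drops to a single bond.

What stays behind is the diene `[CH2:8]=[C:9](/[CH:4]=[CH:7]/C)C(=O)N(C)C`. C8 is now a terminal methylene, C9 still bears the dimethylamide group, and C4 and C7 have one hydrogen each. C7 keeps its methyl group and is no longer a stereocentre, and the C7-C4 double bond is drawn trans. The dimethylamide group itself takes no part in the list of changes. S6 leaves with its two oxygens as sulfur dioxide, so one ring becomes two open molecules in a single step.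

That brings us to the second half of your question.

Each number in a solvent rests on single points at the gas-phase geometries, in electronic energy at B3LYP-D3(BJ)/def2-SVP, and is set against the gas phase; the barrier is counted from the minimum at the reactant end of the path; up to 0.5 kcal/mol counts as about the same. The calculation finds a barrier of 18.1 kcal/mol in the gas phase. In the conductor-like model acetonitrile raises the barrier by 1.1 kcal/mol and toluene raises it by 0.7 kcal/mol. In SMD acetonitrile raises the barrier by 1.0 kcal/mol and toluene raises it by 0.4 kcal/mol: the second counts as about the same as in the gas phase. For each solvent the two continuum models, the conductor-like one and SMD, give barriers within 0.5 kcal/mol of each other. The charges are IAO charges. The labelled atoms are C4, C7, C8, C9 and S6 as drawn: at them C7-S6 and C8-S6 break, C7-C4 and C9-C8 rise to double bonds, and C4-C9 drops to a single bond. The labelled atoms bear 0.65 e less charge, whatever its sign, at the transition state than at the reactant end of the path. In every 100 steps computed alike whose labelled atoms bear over 0.10 e less charge, signs aside, at the transition state, acetonitrile in the conductor-like model lowers the barrier in 31, raises it in 34 and leaves it about the same in 35: this step belongs to the 34 with the higher barrier; in SMD acetonitrile raises this step's barrier. This step's gas-phase barrier is better taken from ωB97M-V/def2-TZVP, which on the same geometries gives 32.4 kcal/mol.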